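`C1CC1[N+:8](=[CH2:5])[O-:7].O=C1OC[CH:9]=[CH:6]1>>O=C1OC[C@H:9]2[CH2:5][N:8](C3CC3)[O:7][C@@H:6]12`

`COC(=O)C[N+:8](=[CH2:5])[O-:7].O=C1OC[CH:9]=[CH:6]1>>COC(=O)C[N:8]1[CH2:5][C@@H:9]2COC(=O)[C@@H:6]2[O:7]1`

Each of the two reactions drawn here, read from left to right, is a 1,3-dipolar cycloaddition of a nitrone to an alkene.

The alkene partner is the same in both: a lactone ring of five atoms, with its carbon-carbon double bond between C9 and C6. C6 is attached to the ring's carbonyl carbon, and C9 to the ring's methylene carbon, which carries the ring oxygen. The dipole frame is also shared: C5 is a methylene end doubly bonded to N8, and N8 carries O7, with a formal plus charge on N8 and a formal minus charge on O7. In the cyclopropyl member and the (methoxycarbonyl)methyl member alike, C5-C9 forms and O7-C6 forms. C5-N8 drops to a single bond, and C9-C6 drops to a single bond. The one changed group stands directly on N8, the middle atom of the dipole, which gains no new bond of its own and is bonded to both C5 and O7. In the cyclopropyl member that group is a three-membered carbon ring joined through one ring carbon; in the (methoxycarbonyl)methyl member it is a methylene carbon bearing a methyl ester. Each product is a five-membered isoxazolidine ring, made up of C5, N8, O7, C6 and C9, fused to the lactone along C9-C6, with the changed group on a now neutral N8.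

The numbers compared are barriers at B3LYP-D3(BJ)/def2-SVP in the gas phase; both members' barriers are counted from the separated molecules; both kinds of energy are computed on one set of geometries, optimised at B3LYP-D3(BJ)/def2-SVP, with the harmonic frequencies from there; no lower barrier is named where the two lie within 1.0 kcal/mol; for the free energies every molecule counts as an ideal gas at 1 atm and 298.15 K; the free energy, unlike the electronic energy, counts that two separate molecules give up free motion to reach one saddle point.

In electronic energy one finds a barrier of 5.5 kcal/mol for the cyclopropyl member and of 3.4 kcal/mol for the (methoxycarbonyl)methyl member: the (methoxycarbonyl)methyl member has the lower barrier, by 2.1 kcal/mol.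

In free energy the calculation gives 20.1 kcal/mol for the cyclopropyl member and 18.4 kcal/mol for the (methoxycarbonyl)methyl member; the gap is 1.7 kcal/mol, and the lower barrier is the (methoxycarbonyl)methyl member's.

With the change of the kind of energy the cyclopropyl member's barrier moves by +14.6 kcal/mol and the (methoxycarbonyl)methyl member's by +15.0 kcal/mol; the gap between the two, counted as the (methoxycarbonyl)methyl member's barrier less the cyclopropyl member's, changes from -2.1 kcal/mol to -1.7 kcal/mol, by 0.4 kcal/mol.

With 161 pairs of 208 reactions of this class counted, by size, the median move is 14.5 kcal/mol for a barrier and 0.5 kcal/mol for a gap, and eight gaps of ten move by 0.8 kcal/mol or less; among the 97 pairs with a called gap in electronic energy the order is the same in free energy for 80, the other way round for none and too close to call for 17; the count takes in this pair too.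

Should a further pair of this class come up, the gap in electronic energy carries over to free energy as it is, within 0.8 kcal/mol in eight cases of ten; a barrier by itself moves by 14.5 kcal/mol in the median, at least twice as far as a gap (0.5 kcal/mol); these numbers leave aside how near the harmonic treatment comes to the truth.

This pair's gap moves by 0.4 kcal/mol, within the allowance of 0.8 kcal/mol; the order of the two holds, with the (methoxycarbonyl)methyl member the lower in electronic energy as in free energy.

How often such an estimate holds was counted on some computed cases of the class; for further cases it may hold less often.

With the geometries unchanged, a better level, ωB97M-V/def2-TZVP, gives electronic barriers of 12.7 kcal/mol for the cyclopropyl member and 11.5 kcal/mol for the (methoxycarbonyl)methyl member.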